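`C[C:5](C)=[CH:6]/[CH:4]=[C:7](\N)O`

Bonds to make and break, that is where I start. C7-C5 forms. It is the only new bond. I write the step out as `C[C:5](C)=[CH:6]/[CH:4]=[C:7](\N)O>>C[C:5]1(C)[CH:6]=[CH:4][C:7]1(N)O` and read it atom by atom.

The starting material `C[C:5](C)=[CH:6]/[CH:4]=[C:7](\N)O` is an open chain. C5 carries two methyl groups and is drawn double-bonded to C6. C6 is joined to C4. C4 is drawn double-bonded to C7, and C7 carries the amino group and the hydroxyl group. C5 and C7 are the two ends of the four-carbon chain.

Now the product, `C[C:5]1(C)[CH:6]=[CH:4][C:7]1(N)O`. C7-C4 drops to a single bond. C5-C6 drops to a single bond. C4-C6 rises to a double bond. C7 is now joined to C5, so a ring closes. Both ends of the new bond have four substituents. At the saddle point the reacting atoms form a ring of four atoms: C5, C6, C4 and C7.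

Nothing leaves, nothing adds. One molecule in, one molecule out.

The saddle point and the minima on both sides were optimised at B3LYP-D3(BJ)/def2-SVP. The other levels are single points on those structures. I need a convention before any energy: energies are given in electronic energy at B3LYP-D3(BJ)/def2-SVP in the gas phase, unless something else is named, and a barrier is counted from the minimum at the reactant end of the path.

What is open? How high is the climb to this saddle point? How much does the number move when the level changes? Which way does it move?

Shifts come ahead of the barriers. For the step to the next level, the calculation gives this much: in electronic energy in the gas phase, the change from B3LYP-D3(BJ)/def2-SVP to M06-2X/def2-TZVP//B3LYP-D3(BJ)/def2-SVP raises the barrier, counted from the minimum at the reactant end of the path, by 3.3 kcal/mol. Then the remaining level, where the calculation finds that in electronic energy in the gas phase, the change from B3LYP-D3(BJ)/def2-SVP to ωB97M-V/def2-TZVP//B3LYP-D3(BJ)/def2-SVP raises the barrier, counted from the minimum at the reactant end of the path, by 1.2 kcal/mol.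

Now the barriers themselves, in the same order of levels. The calculation gives them side by side: keeping the structures of the saddle point and of the minima on both sides as B3LYP-D3(BJ)/def2-SVP gave them, the barrier in electronic energy above the minimum at the reactant end of the path in the gas phase is 47.6 kcal/mol at B3LYP-D3(BJ)/def2-SVP, 50.9 kcal/mol at M06-2X/def2-TZVP and 48.8 kcal/mol at ωB97M-V/def2-TZVP.

One question is left. Where does the ring product lie against the open chain? I take the levels in the same order again. For the geometry's own level the calculation gives a reaction energy of 17.1 kcal/mol in electronic energy between the minima at the two ends of the path at B3LYP-D3(BJ)/def2-SVP in the gas phase. Next the calculation gives a reaction energy of 15.6 kcal/mol in electronic energy between the minima at the two ends of the path at M06-2X/def2-TZVP//B3LYP-D3(BJ)/def2-SVP in the gas phase. For the remaining level the calculation gives a reaction energy of 12.8 kcal/mol in electronic energy between the minima at the two ends of the path at ωB97M-V/def2-TZVP//B3LYP-D3(BJ)/def2-SVP in the gas phase.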